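Notes to self, starting from the drawn structures. The reaction is `COc1ccc([C:2]#[N+:9][CH2-:6])cc1.CC[C:8]#[CH:3]>>CC[C:8]1=[CH:3][CH2:6][N:9]=[C:2]1c1ccc(OC)cc1`. In `COc1ccc([C:2]#[N+:9][CH2-:6])cc1` the reacting carbon C2 carries the methoxyphenyl ring and is triply bonded to N9, which bears the formal positive charge. On the other side of N9 sits C6, a methylene end with the formal negative charge. In `CC[C:8]#[CH:3]` the alkyne carbon C8 carries the ethyl group, while C3 is the terminal carbon with only a hydrogen.

Two new bonds are needed. C2-C8 forms between the aryl-bearing carbon and the ethyl-bearing carbon. C6-C3 forms between the methylene end and the terminal alkyne carbon. The C8-C3 triple bond drops to a double bond, and so does the C2-N9 triple bond. The product `CCC1=CCN=C1c1ccc(OC)cc1` is a five-membered ring as drawn, with the ethyl and the aryl group on neighbouring ring carbons.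

The saddle point and the minima on both sides were optimised at B3LYP-D3(BJ)/def2-SVP; every other level is a single point on those geometries. Open questions: how high is the barrier at the geometry's own level, and what does each of the other levels give for the same step? How far does each of them differ from the first?

Convention for these notes: energies are given in electronic energy at B3LYP-D3(BJ)/def2-SVP in the gas phase, unless something else is named, and a barrier is counted from the separated molecules. For the approach of the two molecules the calculation finds a barrier in electronic energy above the separated molecules at B3LYP-D3(BJ)/def2-SVP in the gas phase that comes to 6.6 kcal/mol.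

Now the other levels, one after another. The next entry is a barrier in electronic energy above the separated molecules at M06-2X/6-31G(d)//B3LYP-D3(BJ)/def2-SVP in the gas phase that comes to 7.4 kcal/mol. Then comes a barrier in electronic energy above the separated molecules at M06-2X/6-311+G(d,p)//B3LYP-D3(BJ)/def2-SVP in the gas phase that comes to 9.3 kcal/mol. The remaining single point has a barrier in electronic energy above the separated molecules at ωB97X-D/6-311+G(d,p)//B3LYP-D3(BJ)/def2-SVP in the gas phase that comes to 9.7 kcal/mol.

Reaction energies, same order. At the geometry's own level the ring closure shows a reaction energy in electronic energy between the separate, relaxed molecules of the two sides at B3LYP-D3(BJ)/def2-SVP in the gas phase that comes to -89.9 kcal/mol. Next to it stands a reaction energy in electronic energy between the separate, relaxed molecules of the two sides at M06-2X/6-31G(d)//B3LYP-D3(BJ)/def2-SVP in the gas phase that comes to -96.5 kcal/mol. After that I note a reaction energy in electronic energy between the separate, relaxed molecules of the two sides at M06-2X/6-311+G(d,p)//B3LYP-D3(BJ)/def2-SVP in the gas phase that comes to -89.9 kcal/mol. The list closes with a reaction energy in electronic energy between the separate, relaxed molecules of the two sides at ωB97X-D/6-311+G(d,p)//B3LYP-D3(BJ)/def2-SVP in the gas phase that comes to -93.7 kcal/mol.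

Finally the shifts of the barrier against the geometry's own level. Going from B3LYP-D3(BJ)/def2-SVP to M06-2X/6-31G(d)//B3LYP-D3(BJ)/def2-SVP, in electronic energy in the gas phase, moves the barrier, counted from the separated molecules, by 0.8 kcal/mol, which counts as about the same. Going from B3LYP-D3(BJ)/def2-SVP to M06-2X/6-311+G(d,p)//B3LYP-D3(BJ)/def2-SVP, in electronic energy in the gas phase, raises the barrier, counted from the separated molecules, by 2.6 kcal/mol. Going from B3LYP-D3(BJ)/def2-SVP to ωB97X-D/6-311+G(d,p)//B3LYP-D3(BJ)/def2-SVP, in electronic energy in the gas phase, raises the barrier, counted from the separated molecules, by 3.1 kcal/mol.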